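The forecaster thought of the pyridone as a shuttle on seeing this step: `c1c(ccc(c1)Cl)[C@H](C[C@:3](OC)([NH+:9]1CCCC1)[O-:1])Cc1[nH]c2c(cc(cc2)Cl)n1.c1[nH:8][c:2](=[O:10])ccc1>>[OH:1][C@@:3](C[C@H](Cc1[nH]c2ccc(cc2n1)Cl)c1ccc(Cl)cc1)(OC)[N:9]1CCCC1.[n:8]1[c:2](cccc1)[OH:10]`. What happens here is a proton relay by way of 2-pyridone that turns a zwitterionic tetrahedral adduct into the neutral one. I read the drawing myself, atom by atom. In the substrate, C3 carries a methoxy group, a carbon chain, O1 and N9. O1 has a formal negative charge. N9 sits in a five-membered ring, bears H9 and has a formal positive charge. In the pyridone, N8 bears H8 and C2 carries O10. In the products, O1 bears the former H8 and O10 bears the former H9. So two bonds form, O1-H8 and H9-O10. Two break, N9-H9 and N8-H8. H8 goes from the pyridone to the substrate. H9 goes from the substrate to the pyridone. The chlorinated rings look the same on both sides of the arrow. I commit to that list.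

Now I retell what the forecaster made of it. The forecaster reasoned that a charge-separated reactant should lie very high in energy in the gas phase. It reasoned that neutralising the charges should run strongly downhill. The forecaster concluded that the reactant minimum should be shallow. The forecaster judged the naked alkoxide to be the strongest driving force. It expected H8 to sit mostly on O1 at the transition state. The forecaster pictured charge flowing toward O10 through the ring. O10 should then become basic enough to pull H9 from N9. It expected that transfer to come second, with H9 nearer N9 and a short contact to O10 in the transition state.

I turn to the numbers. Both geometries and energies were computed with OrbMol v2, which is a neural network potential. The zero is the path's first minimum, in gas-phase electronic energy; at the start of the path the molecules form one complex. How high is the step? I want one number. The calculation assigns it a barrier of 3.9 kcal/mol. The blind guess of 3.0 kcal/mol for the barrier came out 0.9 kcal/mol too low. I note a -2.7 kcal/mol reaction energy between the minima at either end, the products staying together as one complex too. The start is one located arrangement of the partners, in one conformer, which need not be the lowest.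

Now the geometry of the saddle point. Each hydrogen has two bonds to read, one that forms and one that breaks. I take them hydrogen by hydrogen. The bond orders are Wiberg values, from GFN2-xTB. I begin with H8 and O1. The computed structures give O1-H8 measuring 0.99 Å at the path's product end and O1-H8 measuring 1.16 Å at the saddle point. The forecast of 1.12 Å for O1-H8 ended up 0.04 Å too short. Then the other bond to H8. Here I find N8-H8 of length 1.05 Å in the path's first minimum and N8-H8 measuring 1.34 Å at the transition state. I read the bond orders of this pair: O1-H8 with a bond order of 0.49 and N8-H8 with a bond order of 0.37.

Now H9, the second hydrogen. On N9 I find N9-H9 of length 1.04 Å in the path's first minimum. N9-H9 at the transition state, 1.10 Å, is shorter than N8-H8, 1.34 Å. The bond orders of this hydrogen come as a pair as well: N9-H9 with a bond order of 0.69 at the saddle and H9-O10 with a bond order of 0.20. I read two further bonds to oxygen: C3-O1 with a bond order of 1.13 and O10-C2 with a bond order of 1.37. One bond remains for H9. On O10 the computation yields an H9-O10 separation of 1.00 Å at the product end and H9-O10 measuring 1.47 Å at the saddle point. The guess of 1.40 Å for H9-O10 lay 0.07 Å too short. The potential was built to copy ωB97M-V/def2-TZVPD. The energy of the saddle point was lowered by three tenths of a kcal/mol, a correction fitted to DFT on similar steps. Zero-point energy is missing from the electronic energies, while a hydrogen moves in this step.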